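Bonds to make and break in `c1cncc([C:5]#[N+:10][CH-:4][C:8]2=[C:6]([CH3:2])CCC2)c1>>c1cncc(/[CH:5]=[N:10]/[CH:4]=[C:8]2/CCC[C:6]2=[CH2:2])c1`: H2-C5 forms and H2-C2 breaks. The step drawn here, read from left to right, is a [1,6] shift of hydrogen from a methyl group, cis to the dipole on the far carbon of the vinyl group, to the nitrile carbon of a C-vinyl nitrile ylide, giving a 2-azatriene.

Reading the reactant along the chain: C2 is the methyl carbon and hangs on C6. C6 is doubly bonded to C8, and both belong to the carbocycle. C8 carries C4, which bears the formal negative charge. C4 is joined to N10, which bears the formal positive charge. N10 is triple-bonded to C5, and C5 carries the pyridine ring. The carbocycle has five members. The chain C2, C6, C8, C4, N10, C5 has six atoms, and H2 moves from one end of it to the other. The drawn bonds along the chain shift as well: C2-C6 rises to a double bond, C8-C4 rises to a double bond, C6-C8 drops to a single bond, and C5-N10 drops to a double bond.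

Open questions for this shift. How high is the saddle point? Does that height depend on where the count starts? How far does it move when the same geometries go to other levels? And where does the step end up in energy?

Counting convention for these notes: unless something else is named, barriers are counted from the reactant at its lowest located minimum and given in electronic energy, in the gas phase, at ωB97M-V/def2-TZVP//B3LYP-D3(BJ)/def2-SVP. Taking H2 from C2 to C5 costs an 18.0 kcal/mol barrier at ωB97M-V/def2-TZVP//B3LYP-D3(BJ)/def2-SVP in the gas phase, in electronic energy, above the reactant at its lowest located minimum.

Now the starting point of the count. The reactant end of the path is a minimum of its own. The same saddle point, counted from there, carries a 16.4 kcal/mol barrier at ωB97M-V/def2-TZVP//B3LYP-D3(BJ)/def2-SVP in the gas phase, in electronic energy, above the minimum at the reactant end of the path.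

Next, hold the geometries fixed and change the level. On the geometries optimised at B3LYP-D3(BJ)/def2-SVP, the saddle point's and those of the minima on both sides, the barrier in electronic energy above the reactant at its lowest located minimum in the gas phase comes to 14.7 kcal/mol at B3LYP-D3(BJ)/def2-SVP, 14.9 kcal/mol at B3LYP-D3(BJ)/6-31G(d), 18.4 kcal/mol at M06-2X/6-311+G(d,p), 16.8 kcal/mol at ωB97X-D/6-311+G(d,p) and 18.0 kcal/mol at ωB97M-V/def2-TZVP.

Each shift gets a note of its own, taken against the level of the geometry. To begin, in electronic energy in the gas phase, the change from B3LYP-D3(BJ)/def2-SVP to B3LYP-D3(BJ)/6-31G(d)//B3LYP-D3(BJ)/def2-SVP moves the barrier, counted from the reactant at its lowest located minimum, by 0.2 kcal/mol: the two values count as about the same. Next, in electronic energy in the gas phase, the change from B3LYP-D3(BJ)/def2-SVP to ωB97X-D/6-311+G(d,p)//B3LYP-D3(BJ)/def2-SVP raises the barrier, counted from the reactant at its lowest located minimum, by 2.1 kcal/mol. Then, in electronic energy in the gas phase, the change from B3LYP-D3(BJ)/def2-SVP to M06-2X/6-311+G(d,p)//B3LYP-D3(BJ)/def2-SVP raises the barrier, counted from the reactant at its lowest located minimum, by 3.7 kcal/mol.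

Where does the step lead? The step has a reaction energy of -17.6 kcal/mol at B3LYP-D3(BJ)/def2-SVP in the gas phase, in electronic energy, between the minima at the two ends of the path. It also has a reaction energy of -22.5 kcal/mol at ωB97M-V/def2-TZVP//B3LYP-D3(BJ)/def2-SVP in the gas phase, in electronic energy, between the minima at the two ends of the path.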